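Notes to self on one swapped group. As drawn: `CC(=O)[CH:8]=[N+:9]=[N-:4].CC(=O)N(C)C[C:3]#[CH:5]>>CC(=O)N(C)C[C:3]1=[CH:5][N:4]=[N:9][C@@H:8]1C(C)=O`. Start with what sits on the reacting atoms. C8 is the diazo carbon: it carries one hydrogen and, in this member, an acetyl group. N9 and N4 continue the chain from C8, with N4 at its end. On the partner `[CH:5]#[C:3]CN(C)C(C)=O`, C5 is the terminal alkyne carbon with its hydrogen, and C3 carries a methylene group leading to the amide nitrogen. The other member keeps all of this and swaps the acetyl group for a methoxycarbonyl group, giving `COC(=O)[CH:8]=[N+:9]=[N-:4]`. The change sits directly on C8, an atom that gains a bond. C8-C3 forms and N4-C5 forms, which closes the five-membered ring of `CC(=O)[C@H:8]1[N:9]=[N:4][CH:5]=[C:3]1CN(C)C(C)=O`. As drawn, C8-N9 drops to a single bond there, and C3-C5 goes from triple to the double bond of the ring.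

The forecaster reasoned that the decisive overlap would be from the filled orbital of the diazo fragment into the empty orbital of the alkyne. It reasoned that a stronger acceptor on C8 would lower that filled orbital and give a higher barrier. The forecaster judged the ketone carbonyl the stronger acceptor because the alkoxy oxygen of an ester would donate back into its carbonyl. The acetyl group should therefore leave C8 a poorer nucleophilic end toward C3. The forecaster concluded that the methoxycarbonyl member would have the lower barrier, and it guessed how wide the gap would be.

Unless something else is named, an energy here is an electronic energy at ωB97M-V/def2-TZVP on geometries from B3LYP-D3(BJ)/def2-SVP in the gas phase and a barrier is counted from the separated molecules. The blind forecast that the methoxycarbonyl member would have the lower barrier does not hold: the barrier in electronic energy above the separated molecules at ωB97M-V/def2-TZVP//B3LYP-D3(BJ)/def2-SVP in the gas phase for the methoxycarbonyl member, 17.6 kcal/mol, is higher than that for the acetyl member, 15.9 kcal/mol. On the size of the gap, the blind forecast of 1.2 kcal/mol for the gap by which the methoxycarbonyl member would lie below the other, both barriers taken in electronic energy above the separated molecules at ωB97M-V/def2-TZVP//B3LYP-D3(BJ)/def2-SVP in the gas phase, came out 2.9 kcal/mol too large. The barrier in electronic energy above the separated molecules at ωB97M-V/def2-TZVP//B3LYP-D3(BJ)/def2-SVP in the gas phase of the methoxycarbonyl member lies 1.7 kcal/mol above that of the acetyl member. Beside it stands a second pair of barriers: the barrier in electronic energy above the separated molecules at B3LYP-D3(BJ)/def2-SVP in the gas phase for the methoxycarbonyl member, 12.4 kcal/mol, is higher than that for the acetyl member, 10.5 kcal/mol.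

Bond orders are Wiberg bond orders in the IAO basis and charges are IAO charges, at B3LYP-D3(BJ)/def2-SVP. The swapped group stands on C8. The next bond to ask about is C8-C3, the one that forms at that atom. C8-C3 at the transition state of the methoxycarbonyl member, 2.19 Å, is shorter than that bond at the transition state of the acetyl member, 2.26 Å. Then the other new bond, N4-C5. N4-C5 at the transition state of the methoxycarbonyl member, 2.24 Å, is longer than that bond at the transition state of the acetyl member, 2.18 Å. At the transition state of the acetyl member, C8-C3 and N4-C5 are about equally far along. The transition state is early in both members. On the atoms that take the new bonds, the two members are about the same in the charge on C8, the charge on N4, the charge on C3 and the charge on C5, all at the transition state. At the product end, the reaction energy in electronic energy between the separate, relaxed molecules of the two sides at ωB97M-V/def2-TZVP//B3LYP-D3(BJ)/def2-SVP in the gas phase for the acetyl member, -55.1 kcal/mol, is lower than that for the methoxycarbonyl member, -51.4 kcal/mol.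

Which distance at the transition state goes with the lower barrier in this pair?

In this pair the lower barrier in electronic energy above the separated molecules at ωB97M-V/def2-TZVP//B3LYP-D3(BJ)/def2-SVP in the gas phase goes with the shorter N4-C5 distance at the transition state.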